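What sits at the reacting atoms of `CC(=O)[N-:4][N+:2](C)=[CH2:3].C[C:7](C#N)=[CH2:6]>>CC(=O)[N:4]1[N:2](C)[CH2:3][CH2:6][C@:7]1(C)C#N`? N4 carries an acetyl group and the negative formal charge. Its neighbour N2 carries a methyl group and the positive formal charge, and a double bond joins N2 to the methylene end C3. In the alkene, C6 is a methylene end, and C7 carries a methyl group and a cyano group.

The step drawn here, read from left to right, is a 1,3-dipolar cycloaddition of an azomethine imine to an alkene.

Which bonds change? Two bonds form: C3-C6 joins the methylene end of one molecule to the methylene end of the other, and N4-C7 joins the acylated nitrogen to the substituted alkene carbon. C3-N2 drops to a single bond, and C6-C7 drops to a single bond.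

What does the product look like at these atoms? The product `CC(=O)[N:4]1[N:2](C)[CH2:3][CH2:6][C@:7]1(C)C#N` holds a five-membered ring of two nitrogens and three carbons, and neither nitrogen carries a formal charge. C7 bears four different groups: N4, C6, the methyl group and the cyano group. The product is drawn with one configuration at that atom.

The geometries are those optimised in the gas phase, and a solvent model enters by single-point energies on them; the zero of every barrier is the separated molecules; the level is B3LYP-D3(BJ)/def2-SVP throughout, and the kind of energy is electronic.

For this step a barrier of 4.7 kcal/mol in the gas phase stands beside one of 5.3 kcal/mol in a conductor-like polarizable continuum model of toluene; the shift with the change of medium is +0.6 kcal/mol.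

Across the 222 steps counted in this class, the median shift of the barrier is +1.6 kcal/mol; eight of ten lie between +0.8 kcal/mol and +2.6 kcal/mol; this step, itself counted, lies below that span.

If a further step of this class is in question, the barrier in the gas phase plus 1.6 kcal/mol serves as the estimate of the one in the conductor-like model of toluene, plus or minus 1.0 kcal/mol (so far does the span reach from its median); the margin takes up the spread of the shift: how near a continuum model comes to a real solvent is another matter; at 1.0 kcal/mol the margin is over half of the median's 1.6 kcal/mol: the rule says which way the barrier shifts rather than how far.

On the present step 4.7 kcal/mol plus 1.6 kcal/mol comes out at 6.3 kcal/mol, and the calculation in the conductor-like model of toluene has 5.3 kcal/mol, and that leaves 1.0 kcal/mol, inside the margin; with nothing added the gap would be 0.6 kcal/mol: on this step the rule does worse than leaving the barrier as it is; a step past the span's end nearer the median may still be inside the margin, which goes by the longer side. The transition state computed for this step is the exo one; the endo one lies lower in energy. B3LYP-D3(BJ)/def2-SVP puts this step's gas-phase barrier too low: on the same geometries ωB97M-V/def2-TZVP gives 11.9 kcal/mol.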